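In the dipole `COC(=O)[N-:7][N+:6](C)=[CH2:9]`, N7 carries a negative formal charge and the ester group, a methoxycarbonyl unit. Its neighbour N6, the middle atom, carries a positive formal charge and a methyl group, and is double-bonded to C9, a methylene end. In the alkene `CC(=O)N[CH:8]=[CH2:4]`, C8 bears the acetamido group through that group's nitrogen, C4 is a methylene end, and a double bond joins C8 and C4. The reaction as drawn is `COC(=O)[N-:7][N+:6](C)=[CH2:9].CC(=O)N[CH:8]=[CH2:4]>>COC(=O)[N:7]1[N:6](C)[CH2:9][C@@H:8](NC(C)=O)[CH2:4]1`.

As drawn, from left to right, this step is a 1,3-dipolar cycloaddition of an azomethine imine to an alkene.

Two bonds form: C9-C8 and N7-C4. The methylene end of the dipole thus binds the alkene carbon that holds the acetamido group, and the charged nitrogen binds the methylene end of the alkene. C9-N6 drops to a single bond, and C8-C4 drops to a single bond. Every pair of atoms bonded on the left stays bonded on the right, so nothing is drawn to break outright. The product holds a five-membered ring of two nitrogen atoms and three carbon atoms. The formal charges of N6 and N7 are gone there. The ester group stays on N7 and the methyl group on N6, while the acetamido group stands on C8, the ring carbon between C9 and C4. The ester carbonyl and the acetamido group take part in no drawn bond change. The transition state in the calculation has the endo shape, with the acetamido group as reference group.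

Unless something else is named, an energy here is an electronic energy at B3LYP-D3(BJ)/def2-SVP in the gas phase and a barrier is counted from the complex of the two partners. Bond orders are Wiberg bond orders in the IAO basis. The atoms to look at are C9 with C8, and N7 with C4. 2% of the way along the stretch of the path in which the bonds change, the electronic energy at B3LYP-D3(BJ)/def2-SVP in the gas phase lies 10.2 kcal/mol above the complex of the two partners; C9-C8 measures 2.84 Å (bond order 0.05), N7-C4 measures 2.65 Å (0.06).

Where does the transition state lie? The transition state is reached at 50% of the stretch of the path in which the bonds change.

How high is that saddle point? The calculation gives an 18.1 kcal/mol barrier at B3LYP-D3(BJ)/def2-SVP in the gas phase, in electronic energy, above the complex of the two partners; beside it stands a 19.5 kcal/mol barrier at ωB97M-V/def2-TZVP//B3LYP-D3(BJ)/def2-SVP in the gas phase, in electronic energy, above the complex of the two partners.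

Is this transition state early or late? At the transition state the two forming bonds stand, on average, at 35% of their change in bond order; under 40% counts as early and over 60% as late, so it is early; the per cent of the stretch measures something else, the place on the way. The path runs in one stage.

The bonds to read next are C9-C8 and N7-C4. 76% of the way along the stretch of the path in which the bonds change, the electronic energy at B3LYP-D3(BJ)/def2-SVP in the gas phase lies 5.6 kcal/mol above the complex of the two partners; C9-C8 measures 1.83 Å (bond order 0.77), N7-C4 measures 1.92 Å (0.67). At 76% of that stretch the path is not yet at its end: the energy there lies 34.8 kcal/mol above the minimum at the product end of the path. The step as a whole comes out with a -29.2 kcal/mol reaction energy at B3LYP-D3(BJ)/def2-SVP in the gas phase, in electronic energy, between the minima at the two ends of the path.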